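`O=[c:5]1[o:7][c:4](-c2ccc(-c3cccnc3)cc2)[n:3][s:6]1`

The bonds to settle are C4-O7 and S6-C5 in `O=[c:5]1[o:7][c:4](-c2ccc(-c3cccnc3)cc2)[n:3][s:6]1>>O=[C:5]=[O:7].c1cncc(-c2ccc([C:4]#[N+:3][S-:6])cc2)c1`. The step drawn here, read from left to right, is a loss of carbon dioxide from a 1,3,4-oxathiazol-2-one to a nitrile sulfide.

The reactant is a five-membered heterocycle. Its ring runs through C5, O7, C4, N3 and S6. C5 is a carbonyl carbon: it carries an oxygen outside the ring by a double bond, and its ring neighbours are O7 and S6. C4 stands between O7 and N3, and N3 is joined to S6, a sulfur with two ring bonds and no further substituent. The substituent on C4 is a benzene ring. At the para position of that benzene ring sits a pyridine ring, joined through a carbon meta to its nitrogen.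

C4-O7 breaks and S6-C5 breaks, and the heterocycle falls into two separate molecules. No new bond joins atoms that were apart in the reactant. One product is carbon dioxide, made up of C5, O7 and the carbonyl oxygen, and in it C5-O7 rises to a double bond. The other product is the nitrile sulfide, an open chain of C4, N3 and S6 attached to the benzene ring through C4. C4-N3 is drawn there as a triple bond. N3 bears a formal positive charge. S6, bonded to N3 alone, bears a formal negative charge.

Reaction energies are differences between the separate, relaxed molecules of the two sides; one set of geometries, optimised at B3LYP-D3(BJ)/def2-SVP, serves both levels; all energies are electronic energies in the gas phase. From B3LYP/def2-SVP to B3LYP-D3(BJ)/def2-SVP this step's reaction energy goes from 9.7 kcal/mol to 14.5 kcal/mol, a shift of +4.8 kcal/mol. Among the 261 steps counted for this class, the median shift is +4.8 kcal/mol, with eight of ten between +4.5 kcal/mol and +5.3 kcal/mol; this step, one of those counted, lies inside that span. With a further step of this class in hand, its reaction energy at B3LYP/def2-SVP plus 4.8 kcal/mol stands for the one at B3LYP-D3(BJ)/def2-SVP, usually to within 0.5 kcal/mol, that span's farthest reach from its median; what the margin covers is the shift's spread among the counted steps, not the error of either level. Worked on this step, 9.7 kcal/mol plus 4.8 kcal/mol makes 14.5 kcal/mol: the value at B3LYP-D3(BJ)/def2-SVP, to the tenth.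

How often such an estimate holds was counted on some computed cases of the class; for further cases it may hold less often.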